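In `CC(C)(C)/[N:3]=[C:6](\C)[N:2](C)[C:7](C)=O>>CC(C)(C)[N:3]([C:7](C)=O)/[C:6](C)=[N:2]/C`, the bond C7-N3 has to be made and the bond C7-N2 has to be broken. As drawn, from left to right, this step is a 1,3-shift of an acyl group between the two nitrogens of an amidine. In the reactant, the two nitrogens share the carbon C6, which also bears a methyl group. N3 is joined to C6 by a double bond and carries a tert-butyl group as its one other substituent. N2 is joined to C6 by a single bond and carries two further groups: a methyl group and the acetyl group, whose carbonyl carbon is C7. C7 is bonded to N2, to the carbonyl oxygen and to a methyl group. N2 therefore has three carbon neighbours: C6, C7 and its methyl carbon. N3 has two: C6 and the quaternary carbon of the tert-butyl group. Neither nitrogen bears a hydrogen, and the molecule contains no ring. The group that changes its place is C7 with its oxygen and its methyl group, and these two stay attached to C7. The methyl group on C6, the tert-butyl group on N3 and the methyl group on N2 also stay where they are drawn. In the same step, N2-C6 rises to a double bond and C6-N3 drops to a single bond. In the product, the new bond C7-N3 gives N3 the acetyl group beside its tert-butyl group and C6, and N2 now bears its methyl group and the double bond to C6. The geometries come from B3LYP-D3(BJ)/def2-SVP; the barriers, electronic energies in the gas phase, count from the reactant at its lowest located minimum. -1.8 kcal/mol: by so much this step's barrier moves from M06-2X/def2-TZVP, 29.3 kcal/mol, to ωB97M-V/def2-TZVP, 27.5 kcal/mol. The 59 steps of its class computed alike show -1.8 kcal/mol in the median for that change, eight of ten between -2.1 kcal/mol and -1.3 kcal/mol: this step lies inside that span. Add the class's median to a barrier at M06-2X/def2-TZVP: in eight of ten or more of these steps the sum lay within 0.5 kcal/mol of the barrier at ωB97M-V/def2-TZVP; on a next step of the class allow for as much. On this step itself 29.3 kcal/mol with the median added gives 27.5 kcal/mol, 0.0 kcal/mol from the 27.5 kcal/mol at ωB97M-V/def2-TZVP: within that allowance; without the median added the miss is 1.8 kcal/mol; this step is one of the 59 steps counted.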